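`Br[c:5]1[cH:4][cH:1]o[cH:8]1.O=C[CH:3]=[CH2:2]`

Let us start with the ring of atoms in which the bonds change. Trace it with me: C1, C4, C5 and C8 come from the bromofuran `Brc1ccoc1`, and C3 and C2 come from the enal `C=CC=O`. At the saddle point these reacting atoms form a ring of six atoms, and its shape is endo, with the enal s-cis.

What happens around that ring? Read it off the labelled reaction, `Br[c:5]1[cH:4][cH:1]o[cH:8]1.O=C[CH:3]=[CH2:2]>>O=C[C@@H:3]1[C@H:1]2O[C@H:8]([C:5](Br)=[CH:4]2)[CH2:2]1`. Two bonds form: C1-C3 is a new bond, and C8-C2 is a new bond. C3-C2 drops to a single bond. Inside the former furan, C1-C4 and C5-C8 drop to single bonds, and C4-C5 rises to a double bond. The bromine stays on C5, the ring oxygen still joins C1 and C8, and the aldehyde group stays on C3. The product `O=C[C@H]1C[C@@H]2O[C@H]1C=C2Br` is therefore bicyclic, with the oxygen as a bridge.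

Where do the geometries come from? The saddle point and the minima on both sides of it were optimised at B3LYP-D3(BJ)/def2-SVP. Every other level you are about to meet is a single point on those structures.

Now the questions you need to keep open. How high is the barrier at the level of the geometries? What do the other three levels make of the very same saddle point? And by how much does each one differ from the geometry's own level? Before any energy, you need the convention: what follows is electronic energy at B3LYP-D3(BJ)/def2-SVP in the gas phase wherever nothing else is named, with each barrier counted from the separated molecules.

At the geometry's own level, the step has a barrier of 11.3 kcal/mol in electronic energy above the separated molecules at B3LYP-D3(BJ)/def2-SVP in the gas phase. Take the older recipe with the same functional name next, which yields a barrier of 19.7 kcal/mol in electronic energy above the separated molecules at B3LYP/6-31G(d)//B3LYP-D3(BJ)/def2-SVP in the gas phase. Next, the triple-zeta single point assigns the step a barrier of 14.9 kcal/mol in electronic energy above the separated molecules at B3LYP-D3(BJ)/def2-TZVP//B3LYP-D3(BJ)/def2-SVP in the gas phase. The fourth level returns a barrier of 8.2 kcal/mol in electronic energy above the separated molecules at PBE0-D3(BJ)/def2-SVP//B3LYP-D3(BJ)/def2-SVP in the gas phase.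

What about the energy of the whole reaction? Here the optimisation level has a reaction energy in electronic energy between the separate, relaxed molecules of the two sides at B3LYP-D3(BJ)/def2-SVP in the gas phase that comes to -10.6 kcal/mol. In the same order as before, you then meet a reaction energy in electronic energy between the separate, relaxed molecules of the two sides at B3LYP/6-31G(d)//B3LYP-D3(BJ)/def2-SVP in the gas phase that comes to -4.5 kcal/mol. After it comes a reaction energy in electronic energy between the separate, relaxed molecules of the two sides at B3LYP-D3(BJ)/def2-TZVP//B3LYP-D3(BJ)/def2-SVP in the gas phase that comes to -5.7 kcal/mol. The list closes with a reaction energy in electronic energy between the separate, relaxed molecules of the two sides at PBE0-D3(BJ)/def2-SVP//B3LYP-D3(BJ)/def2-SVP in the gas phase that comes to -19.8 kcal/mol.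

Now set each barrier against that of the geometry's own level, again in the same order. Going from B3LYP-D3(BJ)/def2-SVP to B3LYP/6-31G(d)//B3LYP-D3(BJ)/def2-SVP, in electronic energy in the gas phase, raises the barrier, counted from the separated molecules, by 8.4 kcal/mol. Going from B3LYP-D3(BJ)/def2-SVP to B3LYP-D3(BJ)/def2-TZVP//B3LYP-D3(BJ)/def2-SVP, in electronic energy in the gas phase, raises the barrier, counted from the separated molecules, by 3.6 kcal/mol. Going from B3LYP-D3(BJ)/def2-SVP to PBE0-D3(BJ)/def2-SVP//B3LYP-D3(BJ)/def2-SVP, in electronic energy in the gas phase, lowers the barrier, counted from the separated molecules, by 3.1 kcal/mol. Outside that comparison, for steps of this kind the more reliable ωB97M-V/def2-TZVP puts the reaction energy about 10 kcal/mol lower than B3LYP-D3(BJ)/def2-TZVP does, which would make it about -16 kcal/mol for this step. ωB97M-V/def2-TZVP also gives this step a barrier of 16.7 kcal/mol.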